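A: The reaction as drawn is `N(O)[C@H](c1ccc(cc1)/[CH:5]=[CH:6]/C#N)c1ccnc(n1)Nc1ccc(cc1)C#N.[CH:7]1=[CH:8][CH:4]=[CH:1]C1>>c1c([C@@H](NO)c2nc(ncc2)Nc2ccc(C#N)cc2)ccc(c1)[C@H:5]1[C@H:1]2[CH:4]=[CH:8][C@H:7](C2)[C@@H:6]1C#N`.

B: What can be read off it?

A: In the substrate, C5 and C6 share a double bond. C5 sits on a benzene ring and C6 carries a cyano group. In the cyclopentadiene, C1 and C4 share one double bond and C8 and C7 share the other. A methylene group joins C1 to C7.

B: Which bonds change?

A: Two bonds form, C5-C1 and C6-C7. C6-C5 falls to a single bond. C1-C4 and C8-C7 each drop to a single bond, and C4-C8 becomes a double bond.

A: The drawing shows a Diels-Alder reaction.

B: What would somebody with only these drawings say of the barrier?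

A: The forecaster was shown the structures, the bonds that change, the method and the questions, and no number. The forecaster reasoned that the ring would hold the diene in its reactive shape and keep the distortion cost low. It expected only moderate activation of the double bond from a single cyano group. It also thought that conjugation with the aryl ring would be partly lost at the transition state.

B: Did the contact between the partners enter that estimate?

A: The forecaster argued that contact between the large substrate and the ring would lower the energy of the bound pair. It reasoned that the barrier should therefore look higher than one counted from separated partners.

B: And the two forming bonds?

A: The forecaster reasoned that the cyano group would polarise the double bond and make C5 the electrophilic end. That pull should favour a shorter C5-C1. Bonding at C6 would instead leave benzylic delocalisation at C5. The forecaster judged that this stabilisation and the aryl group on C5 would weigh slightly heavier. It concluded that C6-C7 should be somewhat shorter than C5-C1.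

B: How large is the barrier, then?

A: For the energies, the measure is gas-phase electronic energy, from the two partners' complex. Both energies and geometries were produced by OrbMol v2, a neural network potential. The potential was fitted to ωB97M-V/def2-TZVPD. Energies and geometries both carry a correction from a small network trained on like steps at the potential's target DFT level. This step has an activation barrier of 19.5 kcal/mol. The blind forecast of 23.0 kcal/mol for the barrier lay 3.5 kcal/mol too high. Only one starting conformer and arrangement of the partners was followed.

B: How does the step stand overall?

A: It has a reaction energy of -21.9 kcal/mol from one end of the path to the other.

B: What do the bonds look like at the transition state?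

A: GFN2-xTB provided charges and Wiberg bond orders. The forming pair shows a C5-C1 bond order of 0.31 at the saddle and a C6-C7 bond order of 0.31. The substrate's double bond stands at a C6-C5 bond order of 1.41. The ring of the cyclopentadiene has a C1-C4 bond order of 1.46, a C4-C8 bond order of 1.40 and a C8-C7 bond order of 1.47.

B: Where does the charge go between the partners?

A: The substrate has taken up electron density at the saddle point, and the cyclopentadiene has given up electron density at the transition state.

B: Now the distances. What does the product have?

A: The optimised product has a C5-C1 separation of 1.57 Å in the path's last minimum and a C6-C7 distance of 1.57 Å at the path's end.

B: And C5-C1 in the transition structure?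

A: The computed structure has C5-C1 of length 2.20 Å in the transition state. The forecast of 2.30 Å for C5-C1 was 0.10 Å too long.

B: And C6-C7?

A: For that bond the computation finds a C6-C7 length of 2.20 Å at the saddle point. The forecast of 2.19 Å for C6-C7 proved 0.01 Å too short. The nitrile group on the alkene lies away from the diene (exo), and the other approach is not told here.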